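How high is the barrier for this step, and where do the two moving hydrogens sit at the saddle point?

Let us begin with what the forecaster could see, and what not. It could see the drawn molecules and the bonds that change, but it could see no number of the calculation. The reaction as drawn is `c1c(O[C@:5]([NH2+:4][C@@H](c2nn([C@H]3O[C@H](CO)[C@@H](O)[C@H]3O)c3c2c(N)ncn3)NN)([O-:6])C)cccc1.c1c[nH:7][c:3](cc1)=[O:8]>>n1(nc([C@H]([NH:4][C@:5]([OH:6])(Oc2ccccc2)C)NN)c2c(ncnc12)N)[C@@H]1[C@@H]([C@H](O)[C@H](O1)CO)O.[c:3]1(cccc[n:7]1)[OH:8]`.

Read the left side carefully. In the substrate, C5 carries a methyl group, a phenoxy group, O6 with a negative charge and N4 with a positive charge. N4 holds H4. In the pyridone, N7 holds H7 and C3 carries O8. On the right side, O6 holds the former H7, O8 holds the former H4, and neither product carries a formal charge. So O6-H7 and H4-O8 form, while N4-H4 and N7-H7 break.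

The drawing shows a proton relay through 2-pyridone that turns a zwitterionic tetrahedral adduct into the neutral form.

Now follow the forecaster's thinking. The forecaster reasoned that a charge separation across C5 would be very poor in the gas phase. It reasoned that neutralising both charges should release a large amount of energy, enough to pay for the hydroxypyridine tautomer, which it mistook for the less stable one; in the gas phase the free hydroxypyridine is slightly more stable than the pyridone. The forecaster concluded that this release should decide the height of the barrier.

For the two lengths, the forecaster argued that the strong energy release should pull toward an early structure. It reasoned that the high basicity of O6 should leave H7 well shared in the reactants. It expected H7 near the middle between N7 and O6, somewhat past it toward O6. It expected N7-H7 to be stretched well beyond normal and O6-H7 to be short but incomplete.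

So what does the calculation say? Behind the energies and coordinates stands the neural network potential OrbMol v2. One convention comes next: the measure is gas-phase free energy (low modes treated after Grimme, at 298 K and 1 atm), from the reactant-side minimum; at the start of the path the molecules form one complex.

Let us take the height of the step. For the reaction as drawn, the computation yields a barrier of 1.8 kcal/mol. The blind forecast of 2.0 kcal/mol for the barrier proved 0.2 kcal/mol too high. Beside it stands a -2.0 kcal/mol reaction energy, between the path's two minima, the products lying together as one complex. At this level and between these minima, the energy release is smaller than the forecaster expected. The start is one located arrangement of the partners, in one conformer, which need not be the lowest.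

Now take H4, the hydrogen that N4 gives up and O8 receives. The reactants have N4-H4 of length 1.05 Å at the reactant end of the path. The saddle point has N4-H4 at 1.09 Å in the transition structure and H4-O8 measuring 1.53 Å at the saddle point. The products show H4-O8 measuring 1.00 Å at the end of the path.

Bond orders add a second measure of the same structures, and one remark belongs to them: GFN2-xTB gave the bond orders, of Wiberg's kind. The saddle point carries N4-H4 with a bond order of 0.71 at the transition state and H4-O8 with a bond order of 0.16. The heavy atoms show C5-O6 with a bond order of 1.12 and O8-C3 with a bond order of 1.35.

That leaves H7, the hydrogen that N7 gives up and O6 receives. Its two bonds at the transition state show N7-H7 with a bond order of 0.38 and O6-H7 with a bond order of 0.48.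

Lengths give the same hydrogen in ångströms. On the nitrogen side, the reactants have N7-H7 at 1.05 Å in the path's first minimum. The computed saddle point has N7-H7 at 1.33 Å at the transition state. The forecast of 1.32 Å for N7-H7 ended up 0.01 Å too short.

On the oxygen side, the products have O6-H7 at 0.99 Å at the path's end. The saddle point, for its part, shows O6-H7 at 1.17 Å in the transition state. The guess of 1.18 Å for O6-H7 lay 0.01 Å too long. The potential was built to copy ωB97M-V in def2-TZVPD. To match DFT on steps of this kind, the energy of the saddle point was lowered by three tenths of a kcal/mol. Not drawn is a hydrogen bond at the start and at the transition state, from a hydrogen on nitrogen of the substrate to O6. A hydrogen bond that is not drawn joins a hydroxyl hydrogen of the substrate to O8 at the start and at the transition state.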